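How does the step `C[C:3](C)=[S+:4][O-:2].CC(C)(C)C[C:5]#[CH:8]>>CC(C)(C)C[C:5]1=[CH:8][C:3](C)(C)[S:4][O:2]1` run, and how high is its barrier?

The forecaster saw the structures, the bonds that change, the level and the medium, and it saw no number of the calculation. The step drawn here, read from left to right, is a 1,3-dipolar cycloaddition of a sulfine (a thiocarbonyl oxide) to an alkyne. Partner A is `C[C:3](C)=[S+:4][O-:2]`, which bears O2, C3 and S4, and partner B is `[CH:8]#[C:5]CC(C)(C)C`, which bears C5 and C8. In partner A, C3 carries two methyl groups and is doubly bonded to S4, and S4 carries O2, with a formal positive charge on S4 and a formal negative charge on O2. In partner B, C8 is the terminal alkyne carbon with its hydrogen, and C5 carries a methylene group that leads on to a tert-butyl group. The product `CC(C)(C)C[C:5]1=[CH:8][C:3](C)(C)[S:4][O:2]1` is a five-membered ring of O2, S4, C3, C8 and C5. The two methyl groups stay on C3 and the hydrogen stays on C8. Two bonds form, C3-C8 and O2-C5. C3-S4 drops to a single bond, and C8-C5, a triple bond in partner B, is a double bond in the product.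

The forecaster judged the alkyne unactivated and the sulfine a modest dipole. It expected the barrier to be raised somewhat by the lost linearity of the alkyne and by the two methyl groups on C3. It reasoned that the contact from C3 to the terminal carbon C8 would be polarizable and moderately long. It expected O2-C5 to be a bit shorter at the transition state, with a small oxygen meeting a substituted carbon. It reasoned that the alkyne would have to bend and that the sulfine would have to pyramidalize at carbon before bonding became strong. From this it expected a central transition state.

In the calculation the path runs in one stage, through a saddle point with a single imaginary frequency of 431i cm-1. For the carbon-carbon contact, the optimised structure has C3-C8 measuring 2.14 Å at the transition state, against C3-C8 measuring 1.51 Å at the product end of the path. The blind forecast of 2.30 Å for C3-C8 at the transition state is 0.16 Å longer than the calculated value. The carbon-oxygen contact shows O2-C5 measuring 2.27 Å, against O2-C5 measuring 1.37 Å at the product end of the path. The blind forecast of 2.22 Å for O2-C5 at the transition state is 0.05 Å shorter than the calculated value and counts as a hit. But the guess that O2-C5 would be shorter than C3-C8 at the transition state does not hold. The motion across the saddle point is shared between these two contacts: C3-C8 makes up 66% of the stretching of the two forming bonds in the imaginary mode, and O2-C5 makes up 34% of the stretching of the two forming bonds in the imaginary mode.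

How far have the bonds come? Here charges are IAO charges and bond orders are Wiberg bond orders in the IAO basis, at B3LYP-D3(BJ)/def2-SVP. The bond order of C3-C8 at the transition state, 0.38, is larger than that of O2-C5, 0.25. Among the bonds already present in the partners, the saddle point has C3-S4 with a bond order of 1.27 at the transition state, S4-O2 with a bond order of 1.15 and C8-C5 with a bond order of 2.46. C3-C8 stands at 38% of its change in bond order, and O2-C5 stands at 24% of its change in bond order. The two forming bonds have made 31% of their change in bond order on average, with a synchronicity of 0.78 at the transition state. As to the position of the saddle point along the path, the blind forecast that the transition state would be central does not hold: the transition state is early.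

The charges on the four atoms that meet can be read in pairs. The sulfine carbon has -0.17 e on C3 at the reactant end of the path, beside -0.09 e on C3 at the transition state. Its oxygen has -0.81 e on O2 at the reactant end of the path, beside -0.74 e on O2 at the transition state. On the alkyne, the terminal carbon has -0.27 e on C8 at the reactant end of the path, beside -0.27 e on C8 at the transition state. The inner alkyne carbon has -0.01 e on C5 at the reactant end of the path, beside 0.06 e on C5 at the transition state.

Turning to the energy, energies are given in electronic energy at ωB97M-V/def2-TZVP//B3LYP-D3(BJ)/def2-SVP in the gas phase, unless something else is named, and a barrier is counted from the complex of the two partners. The step as a whole comes with a reaction energy in electronic energy between the minima at the two ends of the path at ωB97M-V/def2-TZVP//B3LYP-D3(BJ)/def2-SVP in the gas phase that comes to -39.7 kcal/mol. Reaching the saddle point means bending both partners out of their own shapes. The electronic distortion energy of partner A at B3LYP-D3(BJ)/def2-SVP in the gas phase, 16.6 kcal/mol, is larger than that of partner B, 9.3 kcal/mol. The 16.6 kcal/mol of electronic energy to distort partner A, the 9.3 kcal/mol of electronic energy to distort partner B and the electronic interaction energy of -12.2 kcal/mol between them add up to the barrier of 13.7 kcal/mol in electronic energy above the separated molecules at B3LYP-D3(BJ)/def2-SVP in the gas phase. Going from the gas phase to the SMD (solvation model based on density) continuum model of toluene at B3LYP-D3(BJ)/def2-SVP, in electronic energy, raises the barrier, counted from the separated molecules, by 1.6 kcal/mol. Going from the gas phase to the SMD (solvation model based on density) continuum model of acetonitrile at B3LYP-D3(BJ)/def2-SVP, in electronic energy, raises the barrier, counted from the separated molecules, by 2.7 kcal/mol.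

Now the climb from the complex. One further functional gives a barrier in electronic energy above the complex of the two partners at M06-2X/def2-TZVP//B3LYP-D3(BJ)/def2-SVP in the gas phase that comes to 29.7 kcal/mol. Another gives a barrier in electronic energy above the complex of the two partners at ωB97X-D/6-311+G(d,p)//B3LYP-D3(BJ)/def2-SVP in the gas phase that comes to 27.6 kcal/mol. The reference figure is a barrier in electronic energy above the complex of the two partners at ωB97M-V/def2-TZVP//B3LYP-D3(BJ)/def2-SVP in the gas phase that comes to 29.2 kcal/mol. The blind forecast of 24.0 kcal/mol for the barrier in electronic energy above the complex of the two partners at ωB97M-V/def2-TZVP//B3LYP-D3(BJ)/def2-SVP in the gas phase lies 5.2 kcal/mol under the calculated value.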